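`CCCC[C@H:4](CCO)Nc1nc(N)nc2ccc(OC)cc12.O=C1c2ccccc2C(=O)[N:9]1[O:2]`

B: Between C4 and O2, where does H4 stand at the transition state?

A: Take the drawing as our basis: `CCCC[C@H:4](CCO)Nc1nc(N)nc2ccc(OC)cc12.O=C1c2ccccc2C(=O)[N:9]1[O:2]>>CCCC[C:4](CCO)Nc1nc(N)nc2ccc(OC)cc12.O=C1c2ccccc2C(=O)[N:9]1[OH:2]`

B: What kind of step is it?

A: As drawn, the step is a hydrogen atom transfer to the phthalimide N-oxyl radical.

B: Which bonds have to change as drawn?

A: H4-O2 forms and C4-H4 breaks.

B: What surrounds the reacting atoms?

A: C4 carries a butyl chain, a hydroxyethyl chain and an amine nitrogen, and that nitrogen joins it to a fused ring system with an amino group and a methoxy group. O2 sits on N9, and N9 stands between two carbonyl groups.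

B: Does the drawn product show anything new at C4?

A: In the drawn product, C4 bears an unpaired electron and keeps its butyl chain, its hydroxyethyl chain and its amine nitrogen. O2 has become a hydroxyl oxygen.

B: Good. How long is the bond to H4 in the reactant?

A: The substrate has a C4-H4 length of 1.09 Å at the start of the path.

B: And at the transition state, with both partners on H4?

A: The computed structure shows an H4-O2 length of 1.32 Å and C4-H4 at 1.27 Å at the transition state.

B: What does the new bond measure in the product?

A: The product side has H4-O2 measuring 0.98 Å at the product end.

B: The drawing has a single N9-O2 link on both sides. What do its lengths say?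

A: The computation yields N9-O2 of length 1.25 Å in the path's first minimum, N9-O2 at 1.32 Å at the saddle and N9-O2 at 1.36 Å in the path's last minimum.

B: What is the barrier, and on what basis?

A: For the energies, the measure is gas-phase free energy (low modes treated after Grimme, 1 atm and 298 K), from the complex of both partners. OrbMol v2 (a neural network potential) yielded both energies and geometries. The potential mimics ωB97M-V with def2-TZVPD. Electronic energies were corrected by a small network taught on similar steps at the potential's target DFT level. The step carries a 22.3 kcal/mol barrier. The barrier counts from a single conformer and arrangement of the partners, and a lower one is not ruled out.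

B: And where does the step finish?

A: It closes with a 12.5 kcal/mol reaction energy, from the first minimum to the last, with the products together as one complex. The correction enters the electronic energy only, and the thermal terms are the potential's own.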